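`COc1ccc([C@@H:8]2[CH:2]=[C:9](C(F)(F)F)[O:1]2)cc1>>COc1ccc(/[CH:8]=[CH:2]/[C:9](C(F)(F)F)=[O:1])cc1`

`FC(F)(F)[C:9]1=[CH:2][C@@H:8](C2CC2)[O:1]1>>FC(F)(F)[C:9](/[CH:2]=[CH:8]/C1CC1)=[O:1]`

The two reactions drawn here belong to one class: read from left to right, each is a four-electron ring opening of a 2H-oxete.

Both reactions start from the same core. Each reactant holds a four-membered ring of one oxygen and three carbon atoms, with one carbon-carbon double bond inside the ring. The ring atoms run O1, C8, C2, C9 and back to O1: C9 and C2 are the two alkene carbons, and O1 links C9 to C8, the saturated ring carbon. A trifluoromethyl group stands on C9, a hydrogen on C2, and a hydrogen on C8, whose configuration is drawn as defined. The ring opens in both reactions as O1-C8 breaks; no new bond forms between atoms that were apart. O1-C9 rises to a double bond, C2-C8 rises to a double bond, and C9-C2 drops to a single bond. The one group that differs stands on C8, an atom of the bond that breaks. In the 4-methoxyphenyl member this group is a benzene ring bonded to C8, with a methoxy group at the position opposite that bond. The cyclopropyl member has a saturated ring of three carbon atoms in that place. Each product is an enone: a trifluoromethyl ketone with O1 as the carbonyl oxygen on C9, and a trans double bond between C2 and C8, with the varied group still on C8.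

All barriers here are electronic energies in the gas phase; the zero of both barriers is the reactant at its lowest located minimum; no structure is optimised anew for either level: the geometries are those of B3LYP-D3(BJ)/def2-SVP; no lower barrier is named where the two lie within 1.0 kcal/mol.

The 4-methoxyphenyl member's barrier stands at 12.6 kcal/mol and the cyclopropyl member's at 17.9 kcal/mol at B3LYP/def2-SVP, a gap of 5.3 kcal/mol with the 4-methoxyphenyl member as the lower.

The 4-methoxyphenyl member comes to a barrier of 12.4 kcal/mol at B3LYP-D3(BJ)/def2-SVP, the cyclopropyl member to one of 17.5 kcal/mol, a gap of 5.1 kcal/mol with the 4-methoxyphenyl member as the lower.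

Set against B3LYP/def2-SVP, B3LYP-D3(BJ)/def2-SVP moves the 4-methoxyphenyl member's barrier by -0.2 kcal/mol and the cyclopropyl member's by -0.4 kcal/mol; the gap between the two, counted as the cyclopropyl member's barrier less the 4-methoxyphenyl member's, changes from +5.3 kcal/mol to +5.1 kcal/mol, by 0.2 kcal/mol.

Taking the counted pairs of the class together, 368 pairs of 264 reactions, by size, the median move is 0.5 kcal/mol for a barrier and 0.2 kcal/mol for a gap, and eight gaps of ten move by 0.4 kcal/mol or less; the order that is called at B3LYP/def2-SVP, in 294 pairs, stands at B3LYP-D3(BJ)/def2-SVP in 290, is turned round in none and is too close to call in 4; this pair is among those counted.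

Turning to a further pair of the class, the gap at B3LYP-D3(BJ)/def2-SVP is estimated as the gap at B3LYP/def2-SVP, plus or minus 0.4 kcal/mol in eight cases of ten; the barriers themselves move at least twice as far: 0.5 kcal/mol in the median against 0.2 kcal/mol; these numbers are on the change of level alone, not on how true either level is.

This pair's own move of the gap, 0.2 kcal/mol, lies within the 0.4 kcal/mol of eight in ten; the 4-methoxyphenyl member has the lower barrier at B3LYP/def2-SVP and at B3LYP-D3(BJ)/def2-SVP alike: the order holds.

How often such an estimate holds was counted on some computed cases of the class; for further cases it may hold less often.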